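On both sides of the step the sulfur-containing ring, its side chain with the hydroxyl group, the bridged bicyclic frame, the carbon monoxide and the pincer stay in place: `C[C@@H](CO)[C@]1(C)SC(N[C@H]2C[C@H]3C[C@@H]2C[C:2]3=[O:7])=NC1=O.[FeH2:5]<-1<-2(<-[C-]#[O+])<-[P:1](C)(CC[NH:9]2CC[P:4]1(C)C)C>>C[C@@H](CO)[C@]1(C)SC(N[C@H]2C[C@H]3C[C@@H]2C[C@@H:2]3[O-:7])=NC1=O.[FeH+:5]<-1<-2(<-[P:1](C)(CC[NH:9]1CC[P:4]2(C)C)C)<-[C-]#[O+]`. What happens here is the shift of a hydride from a pincer complex of iron to a carbonyl group, as far as the ion pair. As the drawing has it, C2-H5a forms, and Fe5-H5a breaks. The neural network potential OrbMol v2 gave both energies and geometries. In the starting complex Fe5 holds carbon monoxide and an amine pincer with two dimethylphosphino arms. Fe5 also carries H5a and H5b as hydrides, and N9 of the pincer carries H9. C2 is the ketone carbon, bonded to O7, to a ring-junction carbon and to a methylene group. In the drawing an arrow marks a bond for which the ligand gives both electrons. At the start the two drawn molecules lie together as a single complex.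

The forecaster saw the structures, the type of step, the method and a remark on the start, and no number. The forecaster took Fe5 for a neutral, electron-rich centre and judged H5a strongly activated, as H5b and the phosphine arms pushed density onto the metal while carbon monoxide pulled only part of it back. It saw the acceptor as the weaker partner: C2 was a strained, unconjugated ketone carbon with a hindered approach, and it had to pay for some distortion as it pyramidalised. The amine proton, H9, looked like the key helper, hydrogen-bonding to O7 from the outset and tightening as charge gathered on oxygen, and this kept the barrier moderate in its view. The forecaster judged the final form costly, a cationic iron beside an alkoxide, steadied only by that hydrogen bond, electrostatic attraction and perhaps the pendant hydroxyl, and it therefore expected the step to run uphill with a small way back. From an uphill step it reasoned to a somewhat late saddle, with H5a stretched away from Fe5 and the new bond to C2 still long.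

The calculation follows the step through the outset, the top and the finish. All three points were computed with paired spins, as a singlet. OrbMol v2 was fitted to ωB97M-V/def2-TZVPD; a small network trained at this level on similar steps corrected its electronic energies. Zero-point energy is not part of the electronic energies, while a hydrogen moves in this step. Values are gas-phase electronic energy, counted from the first minimum. The step opens with a climb of 7.6 kcal/mol to the saddle point. The barrier counts from a single arrangement and conformer of the partners, and a lower one may exist. Counted from the start, the final form is 1.3 kcal/mol higher, leaving a return barrier of 6.3 kcal/mol. The step ends at an ion pair, in which O7 is held by H9 on N9. The drawing leaves it out, but at the end H5a is still held by Fe5 as well.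

The atoms around the moving hydrogen come first. At the top C2-H5a measures 1.65 Å, and Fe5-H5a is 1.63 Å at the top. The ketone and the amine come next. At the top O7-C2 comes to 1.24 Å, and at the top O7···H9 comes to 1.91 Å. N9-H9 stands at 1.03 Å at the top. The bonds of the iron complete the picture. Fe5-N9 is 2.06 Å at the top, and at the top Fe5-H5b comes to 1.55 Å. At the top Fe5-P4 comes to 2.19 Å, and Fe5-P1 is 2.19 Å at the top. Bond lengths at the start and the end are left out, as too few were checked. The other steps of the cycle were not calculated.

The forecast can now be set beside these results. The guess for the barrier, 15.0 kcal/mol, turned out 7.4 kcal/mol too high. On the end minus the start the forecaster said 9.0 kcal/mol, which is 7.7 kcal/mol too high. On C2-H5a in the transition state the forecaster offered 1.55 Å, which is 0.10 Å too short. For Fe5-H5a in the transition state the guess came to 1.70 Å, 0.07 Å too long.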